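The first thought on seeing these structures goes to the acid proton of one molecule and the central carbon of the other: `CN=[C:4]=[N:6]C.FC(F)(F)c1cccc([C:3](=[O:5])[OH:1])c1>>C/N=[C:4](/[NH:6]C)[O:5][C:3](c1cccc(C(F)(F)F)c1)=[O:1]`. As drawn, from left to right, this step is an addition of a carboxylic acid to a carbodiimide over a ring of six, giving the O-acylisourea. Partner A is `CN=[C:4]=[N:6]C`, which bears C4 and N6, and partner B is `[O:5]=[C:3]([OH:1])c1cccc(C(F)(F)F)c1`, which bears O1, C3, O5 and H1. C4 stands between two nitrogens, N6 and an unlabelled one, and each nitrogen carries a methyl group. C3 carries O1 and O5, and a trifluoromethyl group stands on the ring, meta to the carboxyl group. Reading across the arrow, N6-H1 forms, C4-O5 forms and O1-H1 breaks. C3-O1 rises to a double bond, while O5-C3 and N6-C4 each drop to a single bond.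

The forecaster reasoned that the carbonyl oxygen O5 would attack C4 while H1 would leave O1 for N6. The forecaster pictured a cyclic transition state that would close through C4, O5, C3, O1, H1 and N6. The forecaster argued that the two motions would reinforce each other, since a proton arriving at N6 would leave C4 readier to accept O5. The forecaster expected the trifluoromethyl group to make H1 more acidic and to weaken O5 as a nucleophile. It judged that these two influences would roughly cancel. Counted from the complex of the two partners, the barrier should then sit near that of a simple aromatic acid. For the geometry, the forecaster expected O1-H1 to be stretched and C4-O5 to be partly formed at the transition state. It concluded that the two coordinates would stand at comparable progress and that the transition state would be central.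

Now to the calculation. For the energies, what follows is free energy (harmonic, 1 M) at ωB97M-V/def2-TZVP on geometries from B3LYP-D3(BJ)/def2-SVP in the gas phase wherever nothing else is named, with each barrier counted from the complex of the two partners. The climb from the complex comes out as a barrier in free energy (harmonic, 1 M) above the complex of the two partners at ωB97M-V/def2-TZVP//B3LYP-D3(BJ)/def2-SVP in the gas phase that comes to 14.0 kcal/mol. The blind forecast of 20.0 kcal/mol for the barrier in free energy (harmonic, 1 M) above the complex of the two partners at ωB97M-V/def2-TZVP//B3LYP-D3(BJ)/def2-SVP in the gas phase lies 6.0 kcal/mol over the calculated value. For the step as a whole there is a reaction energy in free energy (harmonic, 1 M) between the minima at the two ends of the path at ωB97M-V/def2-TZVP//B3LYP-D3(BJ)/def2-SVP in the gas phase that comes to -4.7 kcal/mol.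

What does reaching the transition state ask of each molecule? The electronic distortion energy of partner B at B3LYP-D3(BJ)/def2-SVP in the gas phase, 48.0 kcal/mol, is larger than that of partner A, 14.0 kcal/mol. The pair then meets with an electronic interaction energy of -63.1 kcal/mol between the two distorted partners at the transition state at B3LYP-D3(BJ)/def2-SVP in the gas phase.

Next comes the geometry, beginning with the proton. The acid holds it with an O1-H1 distance of 1.00 Å at the reactant end of the path, and the optimised structure then has an O1-H1 distance of 1.40 Å at the transition state. The forecast of 1.15 Å for O1-H1 is 0.25 Å shorter than the calculated value. On the receiving side, N6 meets H1 with an N6-H1 distance of 1.13 Å, next to an N6-H1 distance of 1.02 Å at the product end of the path. The carbon-oxygen link stands at a C4-O5 distance of 1.42 Å, and the transition state holds a C4-O5 distance of 2.13 Å at the transition state. The forecast of 1.95 Å for C4-O5 is 0.18 Å shorter than the calculated value.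

Lengths are one measure, and electrons give another. By bond order is meant the Wiberg bond order in the IAO basis, by charge the IAO charge, at B3LYP-D3(BJ)/def2-SVP. Between the molecules, partner A has given up 0.27 e of charge at the transition state, and partner B has taken up 0.27 e of charge at the transition state. The central carbon C4 carries a charge of 0.34 e on C4 at the reactant end of the path and a charge of 0.41 e on C4 at the transition state. The three bonds that form or break show an N6-H1 bond order of 0.59, a C4-O5 bond order of 0.21 and an O1-H1 bond order of 0.27. The bonds of the two frameworks show a C3-O1 bond order of 1.43, an N6-C4 bond order of 1.49 and an O5-C3 bond order of 1.45.

How far has each bond come? N6-H1 has covered 64% of the way to its product bond order, and O1-H1 has covered 65% of the way to its product bond order. For the carbon-oxygen link, C4-O5 has covered 23% of the way to its product bond order. The proton transfer thus runs ahead of C4-O5 formation, whereas the forecaster had expected comparable progress. Over the full set, on average the three forming and breaking bonds stand at 51% of their change in bond order. The blind forecast that the transition state would be central holds: the transition state is central.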